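What do I read off first in this ketene and this dihydrofuran, and what becomes of each atom that reacts?

Take the groups on the reacting atoms, as drawn: `CC[CH:5]=[C:3]=O.C1C[CH:9]=[CH:6]O1>>CC[C@H:5]1[C:3](=O)[C@@H:9]2CCO[C@H:6]12`.

As drawn, from left to right, this step is a [2+2] cycloaddition of a ketene with an alkene to a cyclobutanone.

On the left stands the ketene `CC[CH:5]=[C:3]=O`. Its C3 carries the oxygen through a double bond and is double-bonded to C5 on its other side. C5 carries an ethyl group and one hydrogen.

Its partner, `C1C[CH:9]=[CH:6]O1`, is a five-membered ring of four carbons and one oxygen, with the double bond between C9 and C6. C6 is bonded to the ring oxygen and carries one hydrogen. C9 is bonded to a ring methylene group and carries one hydrogen.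

On the right stands one molecule, `CC[C@H:5]1[C:3](=O)[C@@H:9]2CCO[C@H:6]12`. C5-C6 is a new bond, and C3-C9 is a new bond that closes a four-membered ring of C5, C3, C9 and C6. C3 is now a ketone carbon bonded to C5 and C9. C5-C3 drops to a single bond, and C9-C6 drops to a single bond, which the four-membered ring shares with the oxygen ring. Two bonds form and none breaks.

Both levels are run on one set of geometries, from B3LYP-D3(BJ)/def2-SVP; a reaction energy is the difference between the separate, relaxed molecules of the two sides; the energies are electronic, in the gas phase. At M06-2X/def2-TZVP this step's reaction energy is -26.0 kcal/mol; at ωB97M-V/def2-TZVP it is -28.9 kcal/mol: the reaction energy shifts by -2.9 kcal/mol. Within the class, over 85 counted steps, the median shift is -2.9 kcal/mol, with eight of ten between -3.6 kcal/mol and -2.5 kcal/mol; among those counted, this step lies inside that span. For a further step of this class, take 2.9 kcal/mol off its reaction energy at M06-2X/def2-TZVP to estimate the one at ωB97M-V/def2-TZVP, usually to within 0.7 kcal/mol, that span's farthest reach from its median; that margin is on the change of level alone. Worked on this step, -26.0 kcal/mol less 2.9 kcal/mol makes -28.9 kcal/mol: the value at ωB97M-V/def2-TZVP, to the tenth.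

How often such an estimate holds was counted on some computed cases of the class; for further cases it may hold less often.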